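Notes to self on the proton shift in `[O:3]=[c:9]1[nH:7]cn[nH]1`, going to `O[c+]1[n-]cn[nH]1`.

The ring in which the bonds change has four atoms: H7, N7, C9 and O3. N7 is a ring nitrogen and carries H7. C9 is the ring carbon next to it, and O3 is the oxygen drawn double-bonded to C9 outside the five-membered ring. H7 has to travel from N7 across to O3, with C9 as the atom that links the two ends. With labels the reaction is `c1n[nH][c:9](=[O:3])[nH:7]1>>c1n[nH][c+:9]([OH:3])[n-:7]1`.

Reading off the drawings: N7-H7 breaks and O3-H7 forms. In the product O3 is drawn as a hydroxyl oxygen, C9 is drawn with a formal positive charge and N7 with a formal negative charge. The rest of the five-membered ring, meaning the other nitrogen with its own hydrogen, the bare nitrogen and the carbon with one hydrogen, is drawn the same on both sides.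

Questions I want answered while walking the path. Where do H7, N7 and O3 stand near the start of the stretch in which the bonds change, and what is the energy there? Where on that stretch does the transition state lie? How high is the barrier? Do N7-H7 and O3-H7 change together or one after the other?

Conventions, so that I can still read these notes in a year. For the bonding numbers, charges are IAO charges and bond orders are Wiberg bond orders in the IAO basis. For the energies, the level is B3LYP-D3(BJ)/def2-SVP in the gas phase and the energies are given in electronic energy, unless something else is named; a barrier is counted from the minimum at the reactant end of the path.

Start at the reactant end and look at H7 and its two partners. The thing to check is how long each of the two distances to H7 is. The calculation gives this as the opening situation: 5% into the stretch of the path in which the bonds change, the electronic energy at B3LYP-D3(BJ)/def2-SVP in the gas phase stands at 27.7 kcal/mol above the minimum at the reactant end of the path; O3-H7 is 1.88 Å long (bond order 0.04), N7-H7 is 1.04 Å long (0.82).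

Next, move along to the region of the top and look at the same two distances again, side by side. For the location of the saddle point, the calculation says that the transition state lies at 44% of the stretch of the path in which the bonds change. A point close by on the product side is worth writing down for its two distances to H7: 47% into the stretch of the path in which the bonds change, the electronic energy at B3LYP-D3(BJ)/def2-SVP in the gas phase stands at 53.4 kcal/mol above the minimum at the reactant end of the path; O3-H7 is 1.36 Å long (bond order 0.39), N7-H7 is 1.36 Å long (0.43).

Now the height. For the path itself the calculation gives a 53.8 kcal/mol barrier in electronic energy above the minimum at the reactant end of the path at B3LYP-D3(BJ)/def2-SVP in the gas phase. A single-point energy on the same geometries gives a 52.7 kcal/mol barrier in electronic energy above the minimum at the reactant end of the path at ωB97M-V/def2-TZVP//B3LYP-D3(BJ)/def2-SVP in the gas phase.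

That leaves the question of order between the two bonds to H7. According to the calculation, along the path N7-H7 and O3-H7 change together.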